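Notes on this step, structures to start with. In `C[C:9](=[O:3])[CH:5]=[C:2]=[O:6]` the ketone carbon C9 carries a methyl group and a double bond to O3, and its other neighbour is C5, which bears one hydrogen. C5 is double-bonded to the ketene carbon C2, and C2 is double-bonded to O6 and bears no hydrogen. In `CC[C:4]#[CH:7]` the triple bond runs between C4 and C7: C4 carries the ethyl group, and C7 is the terminal carbon with its one hydrogen. The step as drawn: `C[C:9](=[O:3])[CH:5]=[C:2]=[O:6].CC[C:4]#[CH:7]>>CC[c:4]1[o:3][c:9](C)[cH:5][c:2](=[O:6])[cH:7]1`.

The step drawn here, read from left to right, is a [4+2] cycloaddition of an alpha-oxoketene with an alkyne to a 4H-pyran-4-one.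

The four-atom unit of the ketene is O3, C9, C5 and C2; the two-atom unit of the alkyne is C4 and C7. Two bonds form and none breaks. O3-C4 is a new bond, from the ketone oxygen to the ethyl-bearing alkyne carbon. C2-C7 is the other new bond, from the ketene carbon to the hydrogen-bearing alkyne carbon. Inside the four-atom unit, O3-C9 drops to a single bond, C9-C5 rises to a double bond, and C5-C2 drops to a single bond. C4-C7 goes from a triple bond to a double bond. No hydrogen moves, and the methyl and ethyl groups stay on their carbons. What is new in `CC[c:4]1[o:3][c:9](C)[cH:5][c:2](=[O:6])[cH:7]1` is the six-membered ring with O3 as its one ring oxygen: C4 now bears O3 and the ethyl group, C7 bears C2 and its hydrogen, and C2 is the ring's carbonyl carbon, with O6 as the carbonyl oxygen.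

Gas phase, electronic energies, barriers from the separated molecules; the geometries come from B3LYP-D3(BJ)/def2-SVP. Between B3LYP-D3(BJ)/def2-SVP and B3LYP-D3(BJ)/def2-TZVP this step's barrier moves by +3.5 kcal/mol: from 12.2 kcal/mol to 15.7 kcal/mol. For that change the class's median is +3.4 kcal/mol over 47 steps computed alike; eight of ten lie between +2.9 kcal/mol and +4.1 kcal/mol; this step lies inside that span. What to allow for on a next step of this class computed alike: 0.7 kcal/mol around the barrier at B3LYP-D3(BJ)/def2-SVP with the class's median added, as in eight of ten or more of these steps. Held against this step: the sum, 15.6 kcal/mol, lies 0.1 kcal/mol from the barrier at B3LYP-D3(BJ)/def2-TZVP, 15.7 kcal/mol: inside the allowance.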